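How far does the barrier of the step `Fc1c(F)c(F)c(C[N+:5]([B-:2](F)(F)[CH2:9][CH:6]=[CH2:1])=[CH2:3])c(F)c1F>>Fc1c(F)c(F)c(C[N:5]([B:2](F)F)[CH2:3][CH2:1][CH:6]=[CH2:9])c(F)c1F` differ from level to level?

At the saddle point the bonds change in a ring of six atoms, running C1, C6, C9, B2, N5, C3 and back to C1, and its shape there is a boat. Read the reactant along that ring. B2 carries two fluorines, the formal negative charge and the three-carbon chain C9, C6, C1, with a double bond between C6 and C1. N5 carries the formal positive charge and the pentafluorobenzyl group, and it is doubly bonded to C3. In the product C1-C3 is a new bond and C9-B2 breaks. C1-C6 drops to a single bond, C6-C9 rises to a double bond, and N5-C3 drops to a single bond. Neither B2 nor N5 bears a formal charge in the product. As drawn, from left to right, this step is a transfer of the allyl group from boron to the imine carbon within the adduct of an allylborane with an imine, over a ring of six, giving an aminoborane.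

The saddle point and the minima on both sides were optimised at B3LYP-D3(BJ)/def2-SVP, and every other level here is a single point on those geometries. What does going to each of those levels do to the barrier, and what barrier does each one give? What follows is electronic energy at B3LYP-D3(BJ)/def2-SVP in the gas phase, with each barrier counted from the minimum at the reactant end of the path, wherever nothing else is named.

Keeping the basis set, from B3LYP-D3(BJ)/def2-SVP to B3LYP/def2-SVP//B3LYP-D3(BJ)/def2-SVP the barrier, counted from the minimum at the reactant end of the path, rises by 1.9 kcal/mol; both barriers are in electronic energy in the gas phase. A different functional on that basis set comes next: from B3LYP-D3(BJ)/def2-SVP to PBE0-D3(BJ)/def2-SVP//B3LYP-D3(BJ)/def2-SVP the barrier, counted from the minimum at the reactant end of the path, falls by 1.8 kcal/mol; both barriers are in electronic energy in the gas phase. With the basis set changed, from B3LYP-D3(BJ)/def2-SVP to B3LYP-D3(BJ)/def2-TZVP//B3LYP-D3(BJ)/def2-SVP the barrier, counted from the minimum at the reactant end of the path, rises by 1.2 kcal/mol; both barriers are in electronic energy in the gas phase.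

Now the barriers themselves. At the level of the geometries, the calculation gives a 9.9 kcal/mol barrier at B3LYP-D3(BJ)/def2-SVP in the gas phase, in electronic energy, above the minimum at the reactant end of the path. The first of the other levels yields an 11.8 kcal/mol barrier at B3LYP/def2-SVP//B3LYP-D3(BJ)/def2-SVP in the gas phase, in electronic energy, above the minimum at the reactant end of the path. The next one brings an 8.1 kcal/mol barrier at PBE0-D3(BJ)/def2-SVP//B3LYP-D3(BJ)/def2-SVP in the gas phase, in electronic energy, above the minimum at the reactant end of the path. The remaining one has an 11.1 kcal/mol barrier at B3LYP-D3(BJ)/def2-TZVP//B3LYP-D3(BJ)/def2-SVP in the gas phase, in electronic energy, above the minimum at the reactant end of the path.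

What separates the two ends of the path at these levels? The level of the geometries yields a -24.3 kcal/mol reaction energy at B3LYP-D3(BJ)/def2-SVP in the gas phase, in electronic energy, between the minima at the two ends of the path. In the same order of levels comes a -24.4 kcal/mol reaction energy at B3LYP/def2-SVP//B3LYP-D3(BJ)/def2-SVP in the gas phase, in electronic energy, between the minima at the two ends of the path. Then the step shows a -26.0 kcal/mol reaction energy at PBE0-D3(BJ)/def2-SVP//B3LYP-D3(BJ)/def2-SVP in the gas phase, in electronic energy, between the minima at the two ends of the path. The remaining level has a -24.0 kcal/mol reaction energy at B3LYP-D3(BJ)/def2-TZVP//B3LYP-D3(BJ)/def2-SVP in the gas phase, in electronic energy, between the minima at the two ends of the path.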